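A: Take the reactant `[H]/N=C1\C/[C:8](=N\[H])[O:3][CH:5]1[O:2]C` as drawn. It is a five-membered ring made of C8, O3, C5, an imine carbon and a methylene group. C8 carries an exocyclic imine nitrogen and is bonded to O3 and to the methylene group. C5 carries one hydrogen, the ring oxygen O3 and the methoxy oxygen O2, and its fourth neighbour is the other imine carbon.

B: And the product?

A: `[H]/N=C(\C/[C:8](=N\[H])[O:2]C)[CH:5]=[O:3]` is an open chain. In it C5 is an aldehyde carbon with O3 as its oxygen, and the methoxy group stands on C8.

B: Which bonds does that require?

A: C8-O2 forms, C8-O3 breaks, C5-O2 breaks, and C5-O3 rises to a double bond. The reacting atoms C8, O2, C5 and O3 make a ring of four atoms at the transition state.

B: What would one expect of that arrangement before any number?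

A: The forecaster reasoned that C5 could tolerate partial loss of O2 because O3 could donate into the developing cationic centre. It reasoned that C8 would be less eager to accept a further contact while its bond to O3 was still substantial. The forecaster expected a dissociative saddle point, with O2 at stretched distances from both carbons. It expected the distance to C8 to be the shorter of the two. In bond-order change the forecaster expected C5-O2 breaking to be further advanced than C8-O2 forming.

B: Then the geometry. How long are the three contacts?

A: The calculation gives 1.89 Å for C8-O2 and 2.05 Å for C8-O3 and 1.60 Å for C5-O2 at the transition state. On the distance from O2 to C8: the forecast of 1.95 Å for C8-O2 is 0.06 Å longer than the calculated value and counts as a hit. On the distance from O2 to C5: the forecast of 2.05 Å for C5-O2 is 0.45 Å longer than the calculated value. The guess that O2 would be nearer to C8 than to C5 does not hold.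

B: How does the ring bond at C8 compare with the methoxy bond at C5?

A: C8-O3 at the transition state, 2.05 Å, is longer than C5-O2, 1.60 Å.

B: Lengths are one measure. How far has each bond come in bond order?

A: A word on the measure: bond orders are Wiberg bond orders in the IAO basis and charges are IAO charges, at B3LYP-D3(BJ)/def2-SVP on the data set's geometries. By that measure C8-O3 has made 71% of its change in bond order at the transition state, C8-O2 has made 37% of its change in bond order, and C5-O2 has made 33% of its change in bond order.

B: Which comparisons does the calculation allow among the three?

A: C8-O3 is further along than C8-O2 at the transition state, and at the transition state, C5-O2 is less advanced than C8-O3. On the two bonds of O2: the blind forecast that C5-O2 would be further along than C8-O2 at the transition state stays open: the calculation does not settle it.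

B: What of the oxygen that is the aldehyde oxygen in the product?

A: The calculation gives C5-O3 with a bond order of 1.27 at the transition state, alongside a charge of -0.55 e on O3 and a charge of 0.26 e on C5.

B: Where does the saddle point stand between the two sides?

A: The three forming and breaking bonds have made 47% of their change in bond order on average, and this is a central transition state. The calculation also gives a synchronicity of 0.74 at the transition state.

B: Now the height. What did the forecaster think of it?

A: The forecaster reasoned that a four-membered cycle with no proton relay and no catalyst would carry an inherent cost. It pictured O2 bonding to two carbons at once while O3 departed from C8. It thought that opening the five-membered ring and the conjugated aldehyde-imine unit of the product would help only slightly.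

B: Give me the conventions, then the number.

A: For the energies, what follows is electronic energy at B3LYP-D3/TZVP in the gas phase wherever nothing else is named, with each barrier counted from the reactant as the data set optimised it on its own. The saddle point and the energies, at B3LYP-D3/TZVP, come from the RGD1 data set, which assigned the saddle point to this reaction with a trained classifier and reports no path followed from it at a DFT level; ours, on the data set's geometries, are the bond orders and charges, at B3LYP-D3(BJ)/def2-SVP. The calculation gives a barrier in electronic energy at B3LYP-D3/TZVP in the gas phase (above the reactant as the data set optimised it on its own) that comes to 62.2 kcal/mol. On the barrier: the blind forecast of 40.0 kcal/mol for the barrier in electronic energy at B3LYP-D3/TZVP in the gas phase (above the reactant as the data set optimised it on its own) lies 22.2 kcal/mol under the calculated value.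

B: And how do the two sides compare?

A: The calculation gives a reaction energy in electronic energy at B3LYP-D3/TZVP in the gas phase (between the molecules of the two sides, each as the data set optimised it on its own) that comes to -0.2 kcal/mol. For the way back it gives a reverse barrier in electronic energy at B3LYP-D3/TZVP in the gas phase (above the product as the data set optimised it on its own) that comes to 62.4 kcal/mol.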